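The bromo member: `CN1[CH2:8][CH:4]=[C:2](Br)[CH2:9]1>>Cn1[cH:8][cH:4][c:2](Br)[cH:9]1.[H][H]`. The hydrogen member: `CN1[CH2:8][CH:4]=[CH:2][CH2:9]1>>Cn1[cH:8][cH:4][cH:2][cH:9]1.[H][H]`. Taken from left to right as drawn, the one reaction is a loss of dihydrogen from a five-membered ring (a 1,4-elimination across the ring) and so is the other.

Both members are built on a five-membered ring of one nitrogen and the four carbons C8, C4, C2 and C9, with a methyl group on the nitrogen; C8 and C9 are the two ring carbons bonded to that nitrogen. The left-hand side holds this ring alone, with two hydrogens on each of C8 and C9 and a double bond between C4 and C2. The right-hand side holds two molecules: the ring, with one hydrogen on each of C8 and C9, and dihydrogen. The H8-H9 bond is new, and C8-H8 and C9-H9 are gone. C8-C4 and C2-C9 rise to double bonds, and C4-C2 drops to a single bond. The one changed group sits on C2 on both sides: bromine in the bromo member, hydrogen in the hydrogen member. C2 is itself an end of C4-C2 and C2-C9, is the neighbour of C9, the carbon of the broken C9-H9 bond, and lies two bonds from C8, the carbon of the broken C8-H8 bond.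

Neither the kind of energy nor the medium changes: each number is an electronic reaction energy in the gas phase; lower means further towards the negative; at 1.0 kcal/mol or less apart, two reaction energies are too close to call; one definition serves both members: right-hand side less left-hand side, taken between the separate, relaxed molecules of the two sides; at neither level is a structure relaxed again: reactants and products stand as optimised at B3LYP-D3(BJ)/def2-SVP. At B3LYP-D3(BJ)/def2-SVP, 5.6 kcal/mol is computed as the reaction energy of the bromo member, 3.6 kcal/mol as that of the hydrogen member; the hydrogen member's reaction energy is the lower of the two, by 2.0 kcal/mol. At B3LYP-D3(BJ)/def2-TZVP the bromo member shows a reaction energy of 4.6 kcal/mol, the hydrogen member one of 2.4 kcal/mol; the difference comes to 2.2 kcal/mol, and the lower value belongs to the hydrogen member. The difference, the hydrogen member's reaction energy less the bromo member's, is what a formal exchange would cost or give: the hydrogen member's reaction forwards together with the bromo member's backwards. The shifts from B3LYP-D3(BJ)/def2-SVP to B3LYP-D3(BJ)/def2-TZVP are -1.0 kcal/mol (the bromo member) and -1.2 kcal/mol (the hydrogen member); the difference between the two changes by 0.2 kcal/mol, from -2.0 kcal/mol to -2.2 kcal/mol. For 213 pairs from 178 reactions of the class, 0.1 kcal/mol is the median size of a difference's change, 1.0 kcal/mol that of a reaction energy's shift; in eight pairs out of ten the change is 0.2 kcal/mol or less; of 88 pairs with a lower member at B3LYP-D3(BJ)/def2-SVP, that member is still the lower at B3LYP-D3(BJ)/def2-TZVP in 85, the other one in none, and the call is too close in 3; this pair is part of that count. Given a further pair from this class, take the difference at B3LYP-D3(BJ)/def2-TZVP to be its value at B3LYP-D3(BJ)/def2-SVP: within 0.2 kcal/mol of that value eight times out of ten; in 85 of the 88 ranked pairs the lower member stays the same; single reaction energies are shifted at least twice as much, 1.0 kcal/mol against 0.1 kcal/mol in the median; the counts compare one setting with the other and give no verdict on either level. Held against that rule, this pair's difference changes by 0.2 kcal/mol, within the rule's 0.2 kcal/mol; the ranking is the same both times: the hydrogen member lies lower at B3LYP-D3(BJ)/def2-SVP and at B3LYP-D3(BJ)/def2-TZVP.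

How often such an estimate holds was counted on some computed cases of the class; for further cases it may hold less often.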